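`N#CC[N:7]=[N+:8]=[N-:4].C[Si](C)(C)[C:1]#[CH:9]`

Student: When this azide adds to the silyl alkyne, what happens to the bonds along the way, and where does the top of the hill come?

Start with the bonds. N7-C1 forms and N4-C9 forms, and no bond of either molecule is broken outright. The azide is `N#CC[N:7]=[N+:8]=[N-:4]`. N7 is the nitrogen that carries the cyanomethyl group, N8 is the central nitrogen with the formal positive charge, and N4 is the terminal nitrogen with the formal negative charge. The alkyne is `C[Si](C)(C)[C:1]#[CH:9]`. C1 is the carbon bonded to the trimethylsilyl group, and C9 is the end that carries a hydrogen. Joining N7 to C1 and N4 to C9 gives `C[Si](C)(C)[c:1]1[n:7](CC#N)[n:8][n:4][cH:9]1`, a ring of five atoms, namely three nitrogens and two carbons, in which the silyl group and the cyanomethyl group sit on neighbouring ring atoms. In the drawing, the triple bond of the alkyne ends up as a ring bond between C1 and C9.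

That leaves three things open, and the drawing settles none of them. Where on the path does the transition state lie? How high is it? Do the two new bonds change side by side or one after the other?

Two conventions come before any number. For the bonds, by bond order is meant the Wiberg bond order in the IAO basis. For the energies, the level is B3LYP-D3(BJ)/def2-SVP in the gas phase and the energies are given in electronic energy, unless something else is named; a barrier is counted from the complex of the two partners.

Now walk along the path from the reactant end. The place to stop is the top of the energy profile, and the things to look at there are the two gaps, the one between N7 and C1 and the one between N4 and C9. In the calculation, at 29% of the stretch of the path in which the bonds change the electronic energy at B3LYP-D3(BJ)/def2-SVP in the gas phase is 16.2 kcal/mol above the complex of the two partners, with N7-C1 at 2.34 Å (bond order 0.23), N4-C9 at 2.01 Å (0.39). The height of the hill comes out as a 16.2 kcal/mol barrier in electronic energy above the complex of the two partners at B3LYP-D3(BJ)/def2-SVP in the gas phase. A single-point energy on the same geometry with the second functional yields a 21.7 kcal/mol barrier in electronic energy above the complex of the two partners at ωB97M-V/def2-TZVP//B3LYP-D3(BJ)/def2-SVP in the gas phase.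

Student: So how far through the bond changes is that?

The computed verdict is that judged by how far the bond changes have come, the transition state is early.

Next, go on toward the product side and look at the same two distances again, together with the energy relative to the starting complex. Here at 77% of the stretch of the path in which the bonds change the electronic energy at B3LYP-D3(BJ)/def2-SVP in the gas phase is 20.1 kcal/mol below the complex of the two partners, with N7-C1 at 1.83 Å (bond order 0.86), N4-C9 at 1.41 Å (1.18). Set the two stops next to each other and read each bond's length and bond order for yourself.

Student: And the sequence of the two bonds?

That is your third question, and it concerns the whole course of the reaction. Followed from end to end, along the path N7-C1 lags behind N4-C9.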